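`N#C[C@H:2]1[CH2:7][C:6](C(F)(F)F)=[N:1]1`

A cyano group and one hydrogen sit on C2, a trifluoromethyl group sits on C6, and C7 is a methylene carbon between them, in the reaction `N#C[C@H:2]1[CH2:7][C:6](C(F)(F)F)=[N:1]1>>N#C/[CH:2]=[N:1]\[C:6](C(F)(F)F)=[CH2:7]`. The reactant is a four-membered ring of three carbons and one nitrogen, and it holds one double bond. That double bond joins N1 to C6; C2, the other neighbour of N1, is drawn with a defined configuration. One bond breaks in this step: C7-C2 breaks, and the ring opens to a chain. N1-C2 rises to a double bond, and C2 now bears the cyano group and its hydrogen beside that double bond, with no stereocentre left at this carbon. The new double bond is drawn with the cyano group and C6 on the same side. C7-C6 rises to a double bond, which makes C7 a terminal methylene end on C6. C6-N1 drops to a single bond, which now stands between the two new double bonds.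

A card (a summary in numbers, counted over reactions of one class) of this reaction's class rests on 40 reactions that we have computed ourselves; each is, as drawn, a four-electron ring opening of a 1-azetine; these reactions all start from a 1-azetine with a trifluoromethyl group at position 2 and a group at position 4; of each the card counts the path that forms the new carbon-nitrogen double bond in the (Z) form. At ωB97M-V/def2-TZVP//B3LYP-D3(BJ)/def2-SVP in the gas phase, all energies are electronic; a barrier counts from the minimum at the reactant end of the path. The card's barriers have a median of 39.2 kcal/mol; eight of ten lie between 36.0 kcal/mol and 41.2 kcal/mol. For a member left out, the estimate by the others' median lies 1.6 kcal/mol from its calculated barrier on the mean; it comes within two kcal/mol for 72% of the members. The card's estimate for this reaction, made without it, comes to 39.2 kcal/mol. The barrier that the calculation finds for this reaction is 40.2 kcal/mol. Of the card's barriers eight in ten fill a range, and this one lies inside it. The estimate stands 1.0 kcal/mol too low, which is smaller than the 1.6 kcal/mol that the card errs by on the mean. At the saddle point, for C7-C2 the card's middle eight tenths run from 2.13 Å to 2.16 Å, the card's estimate is 2.15 Å, the calculated length 2.14 Å.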